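`C[C@H:2]([CH2:9]CC(F)F)[N+:5](C)(C)[O-:8]`

Structures first. C2 carries a methyl group, one hydrogen and the nitrogen N5. N5 carries two methyl groups and the oxygen O8. N5 bears a formal positive charge, and O8 bears a formal negative one. Next to C2 stands C9, a methylene carbon that holds H9. From C9 the chain runs through one more methylene group to a carbon with two fluorines on it. C2 is drawn with a fixed configuration.

I write the reaction down before I go on: `C[C@H:2]([CH2:9]CC(F)F)[N+:5](C)(C)[O-:8]>>C/[CH:2]=[CH:9]\CC(F)F.C[N:5](C)[OH:8]`.

Now I read the changes off the two sides. H9-C9 breaks. C2-N5 breaks. H9-O8 forms. C9-C2 rises to a double bond. N5 keeps its two methyl groups and O8. The product side holds two neutral molecules, and the alkene is drawn cis. My list of changes is fixed.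

The step drawn here, read from left to right, is a Cope elimination.

What should this cost? From the structures, one would expect O8 to reach H9 within the one molecule, and that should hold the barrier down. The forecaster reasoned that the path to the cis alkene would add a penalty to the barrier. What about the end of the step? The forecaster judged the charged reactant to be high in energy. It expected a clear release of energy on the way to two neutral molecules, since the oxygen-hydrogen bond and the new pi bond would form.

Now I need real energies. Energies are given in electronic energy at ωB97M-V/def2-TZVP//B3LYP-D3(BJ)/def2-SVP in the gas phase and a barrier is counted from the reactant at its lowest located minimum, unless something else is named.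

I start with the climb. The calculation gives a 28.1 kcal/mol barrier above the reactant at its lowest located minimum, in electronic energy at ωB97M-V/def2-TZVP//B3LYP-D3(BJ)/def2-SVP in the gas phase. The blind forecast of 27.0 kcal/mol for the barrier in electronic energy above the reactant at its lowest located minimum at ωB97M-V/def2-TZVP//B3LYP-D3(BJ)/def2-SVP in the gas phase was 1.1 kcal/mol too low, which counts as a hit.

Where does the count begin? I have a second starting point to look at, the minimum where this path begins. That zero gives a 23.6 kcal/mol barrier above the minimum at the reactant end of the path, in electronic energy at ωB97M-V/def2-TZVP//B3LYP-D3(BJ)/def2-SVP in the gas phase.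

Next I keep the geometries and change the level. The barrier in electronic energy above the reactant at its lowest located minimum in the gas phase, always with the saddle point and the minima on both sides as optimised at B3LYP-D3(BJ)/def2-SVP, comes to 19.2 kcal/mol at B3LYP-D3(BJ)/def2-SVP, 21.4 kcal/mol at B3LYP/6-31G(d), 21.4 kcal/mol at B3LYP-D3(BJ)/def2-TZVP, 23.8 kcal/mol at ωB97X-D/def2-SVP and 28.1 kcal/mol at ωB97M-V/def2-TZVP.

I take the shifts one at a time. With B3LYP-D3(BJ)/def2-SVP as the reference, B3LYP/6-31G(d)//B3LYP-D3(BJ)/def2-SVP gives a barrier, counted from the reactant at its lowest located minimum, that is 2.2 kcal/mol higher, in electronic energy in the gas phase. Next, with B3LYP-D3(BJ)/def2-SVP as the reference, B3LYP-D3(BJ)/def2-TZVP//B3LYP-D3(BJ)/def2-SVP gives a barrier, counted from the reactant at its lowest located minimum, that is 2.2 kcal/mol higher, in electronic energy in the gas phase. Last in the row, with B3LYP-D3(BJ)/def2-SVP as the reference, ωB97X-D/def2-SVP//B3LYP-D3(BJ)/def2-SVP gives a barrier, counted from the reactant at its lowest located minimum, that is 4.6 kcal/mol higher, in electronic energy in the gas phase.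

That leaves the place where the step leads. The path closes with a reaction energy of -1.9 kcal/mol between the minima at the two ends of the path, in electronic energy at ωB97M-V/def2-TZVP//B3LYP-D3(BJ)/def2-SVP in the gas phase. The same two ends also give a reaction energy of -5.3 kcal/mol between the minima at the two ends of the path, in electronic energy at B3LYP-D3(BJ)/def2-SVP in the gas phase. The products, once apart, give a reaction energy of 7.5 kcal/mol between the separate, relaxed molecules of the two sides, in electronic energy at ωB97M-V/def2-TZVP//B3LYP-D3(BJ)/def2-SVP in the gas phase. The blind forecast of -17.0 kcal/mol for the reaction energy in electronic energy between the separate, relaxed molecules of the two sides at ωB97M-V/def2-TZVP//B3LYP-D3(BJ)/def2-SVP in the gas phase was 24.5 kcal/mol too low.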